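A methyl ketone carbonyl, a methylene and a two-nitrogen chain capped by a urea carbonyl sit side by side in one molecule, and the reaction as drawn is `C[C:5](=O)[CH2:9][NH:6][NH:4]C(N)=O>>[NH:6]=[CH2:9].C[C:5](=O)[NH:4]C(N)=O`. In this step a carbon-nitrogen bond forms, a carbon-carbon bond breaks, a nitrogen-nitrogen bond breaks and a carbon-nitrogen single bond becomes a double bond; the steps of its class, steps that start from one molecule, taken from a public data set and computed anew, all share this pattern of bonds between the same elements. Of a structure only the changing bonds, and which of them have an atom in common, decide on membership; 9 non-hydrogen atoms is the largest member's size. The starting material is a semicarbazide with an acetonyl group on its outer nitrogen. C5 is the ketone carbon: it bears the methyl group and the carbonyl oxygen, and it is bonded to C9. C9 is a methylene carbon that links C5 to N6. N6 carries one hydrogen and is bonded to N4. N4 carries one hydrogen and the urea carbonyl, which in turn bears an amino group. These four atoms make a chain with C5 and N4 at its ends. At the saddle point the reacting atoms form a ring of four atoms. N4-C5 forms, joining the ends of the chain. C9-C5 breaks and N4-N6 breaks, and C9-N6 rises to a double bond. The products are methanimine, made up of C9 and N6 alone among the heavy atoms, and acetylurea, where N4 now stands between the acetyl carbonyl and the urea carbonyl. In this class one molecule passes through the saddle point; its barriers here are measured from the minimum at the reactant end of the path, at B3LYP-D3(BJ)/def2-SVP, gas phase, on that level's own geometries and harmonic frequencies. Vibrations keep half a quantum each even at absolute zero: the zero-point energy; its change on the way to the saddle point goes into the barrier. -2.3 kcal/mol: that is the correction of this step, whose barrier is 67.2 kcal/mol in electronic energy and 64.9 kcal/mol with zero-point energy. The class is counted over 55 steps: their median correction is -3.0 kcal/mol, and four in five of them fall between -3.9 kcal/mol and -1.9 kcal/mol; the step told here lies inside that range. For a further step of the class: its electronic barrier less 3.0 kcal/mol, margin 1.1 kcal/mol: enough in at least four of five counted steps. On this step the rule predicts 64.2 kcal/mol, the calculation finds 64.9 kcal/mol, 0.7 kcal/mol away, inside the margin.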